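`CC[C:5]#[N+:7][O-:8].CS/[CH:4]=[CH:3]/C`

How do I follow this reaction from the drawn structures through to its barrier and its reaction energy?

Start with the ring of atoms in which the bonds change. At the transition state the reacting atoms form a ring of five: C5, N7, O8, C4 and C3. The reaction as drawn is `CC[C:5]#[N+:7][O-:8].CS/[CH:4]=[CH:3]/C>>CC[C:5]1=[N:7][O:8][C@H:4](SC)[C@H:3]1C`. The step drawn here, read from left to right, is a 1,3-dipolar cycloaddition of a nitrile oxide to an alkene.

Take the left side slowly. One molecule supplies C5, N7 and O8, joined in a chain in that sequence. C5 carries an ethyl group and is triple-bonded to N7, which has a formal positive charge, while O8 has a formal negative charge. The other molecule supplies C3 and C4, which share a double bond. C3 carries a methyl group and C4 a methylthio group.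

Now the right side. C5 is joined to C3, O8 is joined to C4, and all of these atoms stand in one ring. So two bonds form, C5-C3 and O8-C4. C3-C4 drops to a single bond. C5-N7 is drawn as a double bond on this side, and the formal charges are gone. Those two new bonds are the ones to keep your eye on as we go.

Two conventions now, and then we can walk the path. Here the level is B3LYP-D3(BJ)/def2-SVP in the gas phase, energies are told in electronic energy and a barrier is measured from the complex of the two partners, save where something else is named. Also, bond orders are Wiberg bond orders in the IAO basis.

Start at the reactant end of the path and go forward. Where does the transition state lie? The transition state is reached at 28% of the stretch of the path in which the bonds change. Look at C5-C3 and O8-C4 at that place: the point at 28% of the stretch of the path in which the bonds change has an electronic energy at B3LYP-D3(BJ)/def2-SVP in the gas phase of 16.8 kcal/mol above the complex of the two partners, with 2.15 Å for C5-C3 (bond order 0.32), 2.49 Å for O8-C4 (0.18).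

How high is that point, as a barrier? The climb comes out as a 16.8 kcal/mol barrier at B3LYP-D3(BJ)/def2-SVP in the gas phase, in electronic energy, above the complex of the two partners. Beside it stands a 19.3 kcal/mol barrier at ωB97M-V/def2-TZVP//B3LYP-D3(BJ)/def2-SVP in the gas phase, in electronic energy, above the complex of the two partners.

How far have the two forming bonds come at the transition state? At the transition state the two forming bonds stand, on average, at 26% of their change in bond order; under 40% counts as early and over 60% as late, so it is early; the per cent of the stretch measures something else, the place on the way.

Do C5-C3 and O8-C4 change together, or one after the other? Along the path O8-C4 lags behind C5-C3. To place each one, C5-C3 reaches half of its change at 38% of the stretch of the path in which the bonds change, and O8-C4 reaches half of its change at 60% of that stretch. The path has a single stage.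

Now turn to C5-C3 and O8-C4 once more: the point at 98% of the stretch of the path in which the bonds change has an electronic energy at B3LYP-D3(BJ)/def2-SVP in the gas phase of 27.2 kcal/mol below the complex of the two partners, with 1.54 Å for C5-C3 (bond order 0.96), 1.60 Å for O8-C4 (0.84). From the point at 98% of that stretch the energy has 6.7 kcal/mol yet to fall to the minimum at the product end of the path. The calculation gives a -33.9 kcal/mol reaction energy at B3LYP-D3(BJ)/def2-SVP in the gas phase, in electronic energy, between the minima at the two ends of the path. On the same geometries the more reliable ωB97M-V/def2-TZVP gives this step a reaction energy of -43.5 kcal/mol.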